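`C[C:3](Cl)=[C:2]=O.CC(F)=[C:1]=[O:6]`

Bonds to deal with: C3-C1 forms, C2-O6 forms, C3-C2 drops to a single bond, and C1-O6 drops to a single bond. Nothing in the drawing breaks outright; every pair of atoms named here ends up joined in the product.

The whole reaction, labelled: `C[C:3](Cl)=[C:2]=O.CC(F)=[C:1]=[O:6]>>C/C(F)=[C:1]1\[C@@:3](C)(Cl)[C:2](=O)[O:6]1`.

One molecule is `CC(Cl)=C=O`, with labels `C[C:3](Cl)=[C:2]=O`. It is a ketene. C3 is double-bonded to the central carbon C2, and C2 is double-bonded to an oxygen that carries no label. C3 is the substituted end: it bears one methyl group and one chlorine atom. C2 bears nothing beyond its two double bonds.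

The other molecule, `CC(F)=C=O`, with labels `CC(F)=[C:1]=[O:6]`, is a ketene too. Its central carbon is C1, double-bonded to O6 on one side and to an unlabelled carbon on the other. That unlabelled carbon bears one methyl group and one fluorine atom, and it stays outside the list of bonds that change.

The product is `C/C(F)=C1/OC(=O)[C@]1(C)Cl`, with labels `C/C(F)=[C:1]1\[C@@:3](C)(Cl)[C:2](=O)[O:6]1`. Going round its ring: C1, C3, C2, O6, and back to C1. That makes a four-membered ring with one oxygen in it, a cyclic ester. O6 is the ring oxygen and C2 is the ester carbonyl carbon, still carrying the unlabelled oxygen as its carbonyl oxygen. C3 now carries four substituents: the methyl group, the chlorine atom, C1 and C2. It is a stereocentre as drawn. C1 is the ring carbon with a double bond pointing out of the ring, to the carbon that bears the fluorine atom and the second methyl group. Those two groups therefore end up outside the ring, and that double bond has a defined geometry in the drawing.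

A card of this reaction's class is counted over 37 reactions that we have computed ourselves, each with a path that joins its two ends; each is, as drawn, a [2+2] cycloaddition of two ketenes to a 4-alkylidene beta-lactone (the diketene type); all of them pair two disubstituted ketenes. A barrier counts from the separated molecules; all energies are electronic, at ωB97M-V/def2-TZVP//B3LYP-D3(BJ)/def2-SVP in the gas phase. From 12.7 kcal/mol to 23.3 kcal/mol run the middle eight tenths of the card's barriers; the median of all is 16.9 kcal/mol. With each member left out in turn, the median of the others misses its barrier by 3.6 kcal/mol on the mean and comes within two kcal/mol for 38% of them. For this reaction the estimate, the median of the other members, is 17.0 kcal/mol. Computed for this reaction itself, the barrier is 15.2 kcal/mol. Against the card's middle eight tenths this barrier lies inside the span. The estimate is 1.8 kcal/mol too high; this miss is smaller than the card's mean error, 3.6 kcal/mol. At the saddle point, C3-C1 measures 1.76 Å to 2.11 Å in eight of ten of the card's reactions, 1.99 Å by the card's estimate and 1.95 Å in the calculation; C2-O6 measures 2.18 Å to 2.48 Å in eight of ten of the card's reactions, 2.35 Å by the card's estimate and 2.44 Å in the calculation. As judged by how far its bonds have changed, the saddle point is early.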